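Question: for the cycloaddition `CC/[CH:4]=[N+:1](/C)[O-:9].N#CC[CH:5]=[CH2:2]>>CC[C@@H:4]1[N:1](C)[O:9][C@H:5](CC#N)[CH2:2]1`, follow the changing bonds along the computed path and say where the transition state lies and how high it is.

Two bonds have to be made. C4-C2 forms between the carbon of the carbon-nitrogen double bond in `CC/[CH:4]=[N+:1](/C)[O-:9]` and the methylene end of the alkene `N#CC[CH:5]=[CH2:2]`. O9-C5 forms between the negatively charged oxygen and the inner alkene carbon, the one that carries the cyanomethyl group. As drawn, nothing is cleaved outright. C4-N1 drops to a single bond, and C2-C5 drops to a single bond as well. In the product `CC[C@@H:4]1[N:1](C)[O:9][C@H:5](CC#N)[CH2:2]1` the atoms C4, N1, O9, C5 and C2 make up a saturated ring of five members. N1 keeps its methyl group, C4 keeps its ethyl group, and the formal charges on N1 and O9 are gone. At the transition state the reacting atoms form a ring of five atoms, and the arrangement treated here is the exo one.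

Three things are open. Does the path run through one stage or through several? Where on that path does the transition state lie? How long are the two new bonds there, and how high does the energy stand?

Two conventions come before any number. On the bonding measures, the charges are IAO charges and the bond orders are of Wiberg's kind, in the IAO basis. On the energies, unless something else is named, an energy here is an electronic energy at B3LYP-D3(BJ)/def2-SVP in the gas phase, and a barrier is counted from the complex of the two partners.

The course of the reaction comes next: the path has a single stage. No intermediate has to be described, and the two contacts between the partners can be followed in one sweep from the reactant end to the product end.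

As for the place of the saddle point, the transition state lies at 50% of the stretch of the path in which the bonds change. What there is to look at in the molecule at this place is the pair of contacts that close the ring, one between two carbon atoms and one between oxygen and carbon. In the calculation, 50% into the stretch of the path in which the bonds change, the electronic energy at B3LYP-D3(BJ)/def2-SVP in the gas phase stands at 13.9 kcal/mol above the complex of the two partners; C4-C2 is 2.17 Å long (bond order 0.40), O9-C5 is 2.14 Å long (0.32). A further computed verdict bears on this point: judged by how far the bond changes have come, the transition state is early.

How far along does each new bond reach the midpoint of its change? For the carbon-carbon contact, C4-C2 reaches half of its change at 56% of the stretch of the path in which the bonds change. For the oxygen-carbon contact, O9-C5 reaches half of its change at 61% of that stretch.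

Beyond the saddle point the same two distances remain the thing to watch, now near the product end, where the ring stands close to its final form. There, 96% into the stretch of the path in which the bonds change, the electronic energy at B3LYP-D3(BJ)/def2-SVP in the gas phase stands at 14.8 kcal/mol below the complex of the two partners; C4-C2 is 1.61 Å long (bond order 0.94), O9-C5 is 1.62 Å long (0.84).

The height remains to be stated as the answer. The path's own level yields a barrier of 13.9 kcal/mol in electronic energy above the complex of the two partners at B3LYP-D3(BJ)/def2-SVP in the gas phase. A single-point energy on the same geometries gives a barrier of 17.3 kcal/mol in electronic energy above the complex of the two partners at ωB97M-V/def2-TZVP//B3LYP-D3(BJ)/def2-SVP in the gas phase.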